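Which bonds change in this step, and what does its barrier tell me about a further step of its class?

Start with what sits around the reacting atoms in the drawing: `C[C:5]1=[C:9](c2ccccn2)[N:1](C)[C:3](=[O:7])[C:2]1=O>>C[C:5](/[C:9](c1ccccn1)=[N:1]/C)=[C:2]=O.[C-:3]#[O+:7]`.

As drawn, from left to right, this step is a loss of carbon monoxide from a pyrrole-2,3-dione to an imidoylketene.

Let us take the reactant atom by atom. It is a five-membered ring of N1, C3, C2, C5 and C9. N1 carries a methyl group, C5 carries another, and C9 carries a pyridine ring, joined through the carbon next to the pyridine nitrogen. C3 is a carbonyl carbon, double-bonded to O7. Its neighbour C2 is another carbonyl carbon, whose oxygen bears no label. C5 and C9 share the carbon-carbon double bond of the ring.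

Now to the bonds. C3 has two ring neighbours, N1 and C2. N1-C3 breaks and C3-C2 breaks in the same step, the ring opens, and C3 leaves with O7. That fragment is carbon monoxide, `[C-:3]#[O+:7]`, drawn with a triple bond between C3 and O7, a formal negative charge on C3 and a formal positive charge on O7. The other product, `C/[N:1]=[C:9](/[C:5](C)=[C:2]=O)c1ccccn1`, is an open chain. In it, N1-C9 rises to a double bond, giving an imine with the methyl group on N1 and the pyridine ring on C9. C5-C9 drops to a single bond. C2-C5 rises to a double bond, and C2 ends as the middle carbon of the ketene, doubly bonded to C5 and to its oxygen.

No structure was relaxed in a solvent model: each such model acts on the gas-phase geometries as they are; a barrier is counted from the reactant at its lowest located minimum; barriers are told in electronic energy, at B3LYP-D3(BJ)/def2-SVP. From the gas phase to a conductor-like polarizable continuum model of acetonitrile this step's barrier goes from 52.2 kcal/mol to 56.2 kcal/mol; that makes a shift of +4.0 kcal/mol. Looking at all 245 counted steps of this class, this change of medium moves the barrier by +5.1 kcal/mol in the median; +4.0 kcal/mol to +6.0 kcal/mol covers eight of ten steps; this step, itself counted, lies at the lower edge of that span. Turning to a further step of this class, the barrier in the gas phase plus 5.1 kcal/mol serves as the estimate of the one in the conductor-like model of acetonitrile; the margin that goes with the estimate is 1.1 kcal/mol, the farthest that the span runs from its median; what the margin covers is the shift's spread among the counted steps, not a model's error. Carried out on this step, the rule gives 52.2 kcal/mol plus 5.1 kcal/mol, that is 57.3 kcal/mol, and the calculation in the conductor-like model of acetonitrile has 56.2 kcal/mol, a distance of 1.1 kcal/mol, inside the margin; had nothing been added, 4.0 kcal/mol would lie between the two.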